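`C1[C@H:1]([CH3:6])[C@@H:2]1[C:4]#[N:5]`

A: Start with the ring of reacting atoms. It runs C1, C2, C4, N5, C6, H6: six atoms at the transition state. The reactant is `C[C@H]1C[C@H]1C#N`, with labels `C1[C@H:1]([CH3:6])[C@@H:2]1[C:4]#[N:5]`. It is a cyclopropane carrying a methyl group on C1 and a cyano group on C2.

B: And the product?

A: `C1=CCCCN=1`, with labels `C1[CH2:1][CH2:6][N:5]=[C:4]=[CH:2]1`. It is a six-membered ring in which N5, C4 and C2 are joined by two cumulated double bonds.

B: Then list the bonds for me.

A: C1-C2 breaks, and this opens the three-membered ring. C6-H6 breaks in the methyl group. C1-H6 forms, so the hydrogen moves from the methyl carbon to its neighbour. C6-N5 forms and closes the new ring. Within the cyano group, the triple bond C4-N5 drops to a double bond. C2-C4 rises to a double bond.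

B: Four bonds made or broken in one step, then. What do we ask?

A: Where does the transition state lie on the path? How high is it? And do the bonds change together or one after the other?

B: We need conventions to follow any of that.

A: Two of them. On the bonding side, the bond orders are of Wiberg's kind, in the IAO basis. On the energy side, unless something else is named, an energy here is an electronic energy at B3LYP-D3(BJ)/def2-SVP in the gas phase, and a barrier is counted from the minimum at the reactant end of the path.

B: Good. Walk from the reactant end. What do I look at?

A: Look at the cyclopropane bond, at the hydrogen between C6 and C1, and at the gap from C6 to the nitrogen. In the calculation, 24% into the stretch of the path in which the bonds change, the electronic energy at B3LYP-D3(BJ)/def2-SVP in the gas phase stands at 61.6 kcal/mol above the minimum at the reactant end of the path; C1-H6 is 1.58 Å long (bond order 0.13), C6-N5 is 2.70 Å long (0.04), C6-H6 is 1.18 Å long (0.78), C1-C2 is 2.15 Å long (0.53).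

B: Where is the saddle point from there?

A: According to the computed path, the transition state lies at 35% of the stretch of the path in which the bonds change.

B: And how far have the bond changes come at that place?

A: Judged by how far the bond changes have come, the transition state is central.

B: How high is the top?

A: The path's own summit amounts to a barrier of 79.2 kcal/mol in electronic energy above the minimum at the reactant end of the path at B3LYP-D3(BJ)/def2-SVP in the gas phase. A single-point energy on the same geometries yields a barrier of 84.5 kcal/mol in electronic energy above the minimum at the reactant end of the path at ωB97M-V/def2-TZVP//B3LYP-D3(BJ)/def2-SVP in the gas phase.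

B: Now the ring closure. The methylene carbon still has to reach the nitrogen. Compare it with the hydrogen transfer at the saddle point.

A: There, C1-H6 is further along than C6-N5 at the transition state.

B: So look beyond the top. Which distances matter on the product side?

A: Keep an eye on C6 and N5, and check what remains of the two old bonds. On the product side, 75% into the stretch of the path in which the bonds change, the electronic energy at B3LYP-D3(BJ)/def2-SVP in the gas phase stands at 58.2 kcal/mol above the minimum at the reactant end of the path; C1-H6 is 1.10 Å long (bond order 0.91), C6-N5 is 2.21 Å long (0.47), C6-H6 is 2.10 Å long (0.02), C1-C2 is 2.50 Å long (0.01).

B: Is there a resting place somewhere between the ring opening and the closure?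

A: As computed, the path runs in two stages through a single transition state, with no minimum between them.

B: Then the question on sequence. Take the cyclopropane bond and the new bond to nitrogen.

A: For that pair, along the path C6-N5 lags behind C1-C2.

B: And the hydrogen's new bond against the same closure?

A: Here too, along the path C6-N5 lags behind C1-H6.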